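Here is the problem as we set it on the board. Take the step `N[C:9](=NC(=O)[C:8](O)=[O:4])[NH2:6]>>N[C:9]1=NC(=O)[C:8](O)([NH2:6])[O:4]1`, one molecule on each side. How high is the barrier, and what is the reaction energy?

The RGD1 data set reports no path followed from this saddle point at a DFT level; it assigned the saddle point to this reaction with a trained classifier. The saddle point and the energies are the set's: electronic energies at B3LYP-D3/TZVP in the gas phase, each side as the set optimised it. Ours, at B3LYP-D3(BJ)/def2-SVP on the set's geometries, are the bond orders (Wiberg, IAO basis) and the IAO charges.

We read the structures. In the reactant N6 is an amino group on C9, and O4 is the double-bonded oxygen on the acid carbon C8. In the product N6 sits on C8, and O4 bridges C8 and C9 inside a five-membered ring. So C8-N6 forms, C9-O4 forms, C9-N6 breaks, and C8-O4 drops to a single bond. The four reacting atoms C8, O4, C9 and N6 make a four-membered ring at the saddle point.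

What would one say from the drawing alone? The forecaster reasoned that ring closure and the amino transfer have to share a single transition state. It reasoned that no lone pair could help N6 leave C9 (a mistake, as the other nitrogens on C9 have lone pairs that could), and that nothing in the medium would shuttle a proton to ease charge on O4. The forecaster expected a barrier above that of a plain cyclisation. The forecaster pictured C9-N6 as stretched but not broken, and it thought that oxygen attack on C9 should be the more advanced event.

Now the lengths. The saddle point shows 1.70 Å for C8-N6 and 1.58 Å for C9-O4 and 1.62 Å for C9-N6 at the transition state. On the oxygen contact: the forecast of 1.80 Å for C9-O4 was 0.22 Å too long. On the departing nitrogen: the forecast of 1.95 Å for C9-N6 was 0.33 Å too long.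

How far has each bond changed? We find that C8-N6 has made 62% of its change in bond order, and C9-O4 has made 63% of its change in bond order. For the breaking bond, C9-N6 has made 40% of its change in bond order.

Now the energies. The calculation gives a barrier above the reactant that comes to 78.6 kcal/mol. On that height: the blind forecast of 52.0 kcal/mol for the barrier was 26.6 kcal/mol too low. For the two sides the calculation gives a reaction energy that comes to 17.7 kcal/mol. For the way back it gives a reverse barrier above the product that comes to 60.9 kcal/mol.

In short: a barrier of 78.6 kcal/mol above the reactant at B3LYP-D3/TZVP; a reaction energy of 17.7 kcal/mol at B3LYP-D3/TZVP.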